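`C/[CH:7]=[CH:5]/[CH-:1][N+:4]#[C:9]c1ccccc1`

Right, I start at the atoms that have to meet. C7 carries a methyl group and is double-bonded to C5. C5 is bonded to C1, which holds one hydrogen and the formal negative charge. C1 sits on N4, which holds the formal positive charge. C9 stands on the far side of N4 and carries a phenyl ring. So the chain has a methyl-bearing carbon at one end and a phenyl-bearing carbon at the other.

The step as drawn runs `C/[CH:7]=[CH:5]/[CH-:1][N+:4]#[C:9]c1ccccc1>>C[C@@H:7]1[CH:5]=[CH:1][N:4]=[C:9]1c1ccccc1`.

Now I read off the change. C9-C7 forms, and that closes the chain on itself. C5-C7 drops to a single bond. C1-C5 rises to a double bond, and N4-C9 drops from a triple to a double bond. The new ring holds five atoms, and both formal charges are gone from the product. The carbon with the methyl group is now a stereocentre.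

As drawn, from left to right, this step is a 1,5-electrocyclisation of a C-vinyl nitrile ylide.

That settles what happens. Now I want a height for it, and one saddle point can carry several correct numbers. From which minimum do I count? What happens to the number when the level changes on the same geometries? What happens to it when a continuum medium comes in? I take these in turn.

One molecule reacts, so there are no separated partners to count from. I fix my setting now.

The setting, unless another is named: electronic energy, ωB97M-V/def2-TZVP//B3LYP-D3(BJ)/def2-SVP, the gas phase, with a barrier measured from the reactant at its lowest located minimum.

For this step the calculation gives a barrier of 9.2 kcal/mol in electronic energy above the reactant at its lowest located minimum at ωB97M-V/def2-TZVP//B3LYP-D3(BJ)/def2-SVP in the gas phase.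

Is there another place to start? Yes, the path has its own minimum on the reactant side. That starting point carries a barrier of 9.0 kcal/mol in electronic energy above the minimum at the reactant end of the path at ωB97M-V/def2-TZVP//B3LYP-D3(BJ)/def2-SVP in the gas phase.

Next I keep the geometries and change the level.

One set of structures, the saddle point and the minima on both sides as optimised at B3LYP-D3(BJ)/def2-SVP, gives a barrier in electronic energy above the reactant at its lowest located minimum in the gas phase of 12.0 kcal/mol at B3LYP-D3(BJ)/def2-SVP, 11.4 kcal/mol at B3LYP-D3(BJ)/def2-TZVP, 11.6 kcal/mol at M06-2X/6-311+G(d,p), 10.4 kcal/mol at PBE0-D3(BJ)/def2-TZVP and 9.2 kcal/mol at ωB97M-V/def2-TZVP.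

I go through these one at a time, each against the level of the geometry. For the basis set alone, going from B3LYP-D3(BJ)/def2-SVP to B3LYP-D3(BJ)/def2-TZVP//B3LYP-D3(BJ)/def2-SVP, in electronic energy in the gas phase, moves the barrier, counted from the reactant at its lowest located minimum, by 0.6 kcal/mol: the two values count as about the same. Changing the functional and basis set, going from B3LYP-D3(BJ)/def2-SVP to M06-2X/6-311+G(d,p)//B3LYP-D3(BJ)/def2-SVP, in electronic energy in the gas phase, moves the barrier, counted from the reactant at its lowest located minimum, by 0.4 kcal/mol: the two values count as about the same. One more functional and basis set remains: going from B3LYP-D3(BJ)/def2-SVP to PBE0-D3(BJ)/def2-TZVP//B3LYP-D3(BJ)/def2-SVP, in electronic energy in the gas phase, lowers the barrier, counted from the reactant at its lowest located minimum, by 1.6 kcal/mol.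

Now the medium, with two solvents and two models of each. Going from the gas phase to a conductor-like polarizable continuum model of acetonitrile at B3LYP-D3(BJ)/def2-SVP, in electronic energy, moves the barrier, counted from the reactant at its lowest located minimum, by 0.2 kcal/mol: the two values count as about the same. The second model comes next: going from the gas phase to the SMD (solvation model based on density) continuum model of acetonitrile at B3LYP-D3(BJ)/def2-SVP, in electronic energy, moves the barrier, counted from the reactant at its lowest located minimum, by 0.2 kcal/mol: the two values count as about the same. Then I turn to the other solvent: going from the gas phase to a conductor-like polarizable continuum model of toluene at B3LYP-D3(BJ)/def2-SVP, in electronic energy, moves the barrier, counted from the reactant at its lowest located minimum, by 0.1 kcal/mol: the two values count as about the same. Its second model remains: going from the gas phase to the SMD (solvation model based on density) continuum model of toluene at B3LYP-D3(BJ)/def2-SVP, in electronic energy, moves the barrier, counted from the reactant at its lowest located minimum, by 0.7 kcal/mol: the two values count as about the same.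

Where does the step lead? It leads to the closed ring, `C[C@@H]1C=CN=C1c1ccccc1`.

The closure has a -39.8 kcal/mol reaction energy in electronic energy between the minima at the two ends of the path at B3LYP-D3(BJ)/def2-SVP in the gas phase.

The step also has a -48.7 kcal/mol reaction energy in electronic energy between the minima at the two ends of the path at ωB97M-V/def2-TZVP//B3LYP-D3(BJ)/def2-SVP in the gas phase.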